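How does a methyl group get from one carbon to another while an epoxide ring opens in the same step? Let us put the reactant `C=[C:4]=[N:3][CH:7]1[O:1][C:9]1(N)[CH3:2]` on the board next to the product `C=[C:4](/[N:3]=[CH:7]\[C:9](N)=[O:1])[CH3:2]` and read off the differences.

In the reactant, O1, C7 and C9 make a three-membered ring. C9 carries an amino group and the methyl carbon C2. C7 carries N3, and N3 is doubly bonded to C4, which in turn is doubly bonded to a terminal methylene group. In the product the small ring is gone: C9 is an amide carbonyl carbon, C7 is an imine carbon, and the methyl group sits on C4.

So three bonds are made or lost. C2-C4 forms. C2-C9 breaks. C7-O1 breaks. Around them the multiple bonds are redrawn: C9-O1 rises to a double bond, C7-N3 rises to a double bond, and C4-N3 drops to a single bond. Counting the atoms C2, C4, N3, C7, O1 and C9, we get a ring of six reacting atoms at the transition state.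

That leaves us with questions. Where is the methyl carbon at the saddle point, between its old partner and its new one? How open is the epoxide there? What does the whole rearrangement cost?

Geometry comes before anything else. For the methyl group, the calculation gives that C2-C9 at the transition state, 1.92 Å, is shorter than C2-C4, 2.31 Å. For the epoxide, it gives a C7-O1 distance of 2.23 Å at the transition state.

Distances alone do not tell us how far each bond has changed, so we turn to bond orders; charges are IAO charges and bond orders are Wiberg bond orders in the IAO basis, at B3LYP-D3(BJ)/def2-SVP on the data set's geometries. For the ring bond, the calculation finds that C7-O1 has made 86% of its change in bond order at the transition state. For the two bonds to the methyl carbon, C2-C9 has made 43% of its change in bond order, and C2-C4 has made 28% of its change in bond order. Setting the ring opening against the methyl departure, C7-O1 is further along than C2-C9 at the transition state. Does the carbonyl show up at the saddle point? The calculation gives a bond order of 1.41 for C9-O1 at the transition state. How evenly do the changes run? It gives a synchronicity of 0.68 at the transition state, and over the three bonds the three forming and breaking bonds have made 53% of their change in bond order on average at the transition state.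

Now the energies, and a word on convention: unless something else is named, an energy here is an electronic energy at B3LYP-D3/TZVP in the gas phase, and a barrier is counted from the reactant as the data set optimised it on its own. The energies are the RGD1 data set's own, at B3LYP-D3/TZVP; the set assigned the saddle point to this reaction with a trained classifier and reports no path followed from it at a DFT level; bond orders and charges are ours, at B3LYP-D3(BJ)/def2-SVP on the data set's geometries. The climb comes out as a 60.2 kcal/mol barrier in electronic energy at B3LYP-D3/TZVP in the gas phase (above the reactant as the data set optimised it on its own). How do the two sides compare? The calculation gives a -37.3 kcal/mol reaction energy in electronic energy at B3LYP-D3/TZVP in the gas phase (between the molecules of the two sides, each as the data set optimised it on its own). For the way back it gives a reverse barrier of 97.5 kcal/mol in electronic energy at B3LYP-D3/TZVP in the gas phase (above the product as the data set optimised it on its own).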